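Notes to self on a hydrogen shift around a small ring. The forecaster could see the two structures, the list of bonds that change, the level and the medium. It saw no number of the calculation.

The step as drawn: `CO[C:7]1=[CH:5][CH2:9]1>>CO[CH:7]1[CH:5]=[CH:9]1`. Reading the drawing: the ring has three carbons, C7, C5 and C9. The methoxy group is on C7, which has the double bond to C5 in the reactant. C9 is the saturated ring carbon and holds H9. In the product the former H9 is on C7, and the methoxy group is still there. So C7-H9 forms, C9-H9 breaks, C9-C5 rises to a double bond and C7-C5 drops to a single bond.

The forecaster pictured H9 bridging C7 and C9 at the transition state. It reasoned that the ring's pi bond would have to pass through a state on neither edge. It thought orbital symmetry would give this shift no help. It expected a barrier on the scale of forced hydrogen transfers across a carbon-carbon bond. The forecaster argued that the oxygen lone pair would stabilize the reactant through conjugation with the double bond. It reasoned that the product would lose that stabilization and that the step would be endothermic. The forecaster concluded that the transition state would lie on the product side and be late. It expected C7-H9 to be somewhat shorter than C9-H9 there, with both stretched beyond a normal bond to hydrogen. The forecaster guessed one value for the barrier and one for each of the two lengths.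

Now the calculation. Barriers are counted from the minimum at the reactant end of the path; unless something else is named they are given in electronic energy, in the gas phase, at ωB97M-V/def2-TZVP//B3LYP-D3(BJ)/def2-SVP. For this shift of H9 the calculation gives an 86.7 kcal/mol barrier in electronic energy above the minimum at the reactant end of the path at ωB97M-V/def2-TZVP//B3LYP-D3(BJ)/def2-SVP in the gas phase. The blind forecast of 62.0 kcal/mol for the barrier in electronic energy above the minimum at the reactant end of the path at ωB97M-V/def2-TZVP//B3LYP-D3(BJ)/def2-SVP in the gas phase came out 24.7 kcal/mol too low.

The overall step comes to a reaction energy of -2.1 kcal/mol in electronic energy between the minima at the two ends of the path at ωB97M-V/def2-TZVP//B3LYP-D3(BJ)/def2-SVP in the gas phase. The blind forecast that the step would be endothermic does not hold at this level. The path has a single stage. The saddle point carries a single imaginary frequency of 1260i cm-1. In that motion, C7-H9 makes up 67% of the stretching of the two forming and breaking bonds in the imaginary mode, and C9-H9 makes up 33% of the stretching of the two forming and breaking bonds in the imaginary mode.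

Next, the two distances. Take C7-H9, which ends at a C7-H9 distance of 1.11 Å at the product end of the path. The optimised transition state has a C7-H9 distance of 1.81 Å at the transition state. The forecast of 1.30 Å for C7-H9 came out 0.51 Å too short.

The other one is C9-H9, with a C9-H9 distance of 1.11 Å at the reactant end of the path. At the transition state it stands at a C9-H9 distance of 1.86 Å at the transition state. The forecast of 1.42 Å for C9-H9 came out 0.44 Å too short.

On to the electrons. By bond order is meant the Wiberg bond order in the IAO basis, by charge the IAO charge, at B3LYP-D3(BJ)/def2-SVP. The migrating atom H9 has 0.10 e on H9 at the reactant end of the path, then -0.34 e on H9 at the transition state. For C9 the pair is -0.27 e on C9 at the reactant end of the path, then -0.04 e on C9 at the transition state. For C7 it is 0.20 e on C7 at the reactant end of the path, then 0.32 e on C7 at the transition state.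

The bonds to H9 come with a bond order of 0.20 for C7-H9 and a bond order of 0.19 for C9-H9. The ring bonds have a bond order of 1.27 for C9-C5 and a bond order of 1.11 for C7-C5.

How far has each bond come? C7-H9 has covered 20% of the way to its product bond order, and C9-H9 has covered 82% of the way to its product bond order. The two forming and breaking bonds have made 51% of their change in bond order on average. The blind forecast that the transition state would be late does not hold: the transition state is central.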